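Which groups sit at the reacting atoms of `C[C@@H:5]1[S:3][CH:8]=[C:2]1c1ccccn1>>C/[CH:5]=[C:2](\c1ccccn1)[CH:8]=[S:3]`? C5 carries a methyl group and one hydrogen, C8 carries one hydrogen, and C2 carries a pyridine ring, joined through the ring carbon next to the nitrogen.

The step drawn here, read from left to right, is a four-electron ring opening of a 2H-thiete.

What is the reactant? It is a four-membered ring of one sulfur and three carbons, with one carbon-carbon double bond. S3 is bonded to C5 and C8, C8 is double-bonded to C2, and C2 is bonded to C5. C5 is a stereocentre as drawn.

Which bonds change? S3-C5 breaks, and the ring opens. S3-C8 rises to a double bond, C2-C5 rises to a double bond, and C8-C2 drops to a single bond.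

What is the product? It is an open-chain thioaldehyde, with S3 bonded to C8 alone. The double bond C2-C5 is drawn with the methyl group on the same side as the pyridine ring.

Every structure stays as optimised in the gas phase; a solvent model changes the energy alone; every barrier here is an electronic energy at B3LYP-D3(BJ)/def2-SVP; each barrier stands above the reactant at its lowest located minimum. This step has a barrier of 21.9 kcal/mol in the gas phase and one of 21.5 kcal/mol in a conductor-like polarizable continuum model of toluene; the shift with the change of medium is -0.4 kcal/mol.

Looking at all 106 counted steps of this class, this change of medium moves the barrier by -0.6 kcal/mol in the median; -1.1 kcal/mol to -0.1 kcal/mol covers eight of ten steps; this step, itself counted, lies within that span.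

Where a further step of this class comes in, the estimate of the barrier in the conductor-like model of toluene is the value in the gas phase less 0.6 kcal/mol; that estimate has a margin of 0.5 kcal/mol, the span's greatest distance from the median; such a margin leaves the continuum model's own error aside; with 0.5 kcal/mol of margin on 0.6 kcal/mol, eight cases of ten share the sign of the shift, while its size runs from -1.1 kcal/mol to -0.1 kcal/mol: which way is settled, how far is not. With this step's own numbers the rule reads 21.9 kcal/mol less 0.6 kcal/mol, or 21.3 kcal/mol, while the conductor-like model of toluene gives 21.5 kcal/mol; the two lie 0.2 kcal/mol apart, inside the margin; with nothing taken off the gap would be 0.4 kcal/mol.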